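The forecaster had the drawn structures, the list of bonds that change, the method and the medium, and it had no number from the calculation: no energy, no length, no bond order. The reaction it looked at is `COC(=O)[C:6]1=[CH:1][C@@H:8]2[C@H](c3nccs3)C[C@H:3]1[O:7][C:5]2=O>>COC(=O)[C:6]1=[CH:3]C[C@@H](c2nccs2)[CH:8]=[CH:1]1.O=[C:5]=[O:7]`. As drawn, from left to right, this step is a retro-Diels-Alder loss of carbon dioxide from the bicyclic adduct of a 2-pyrone and an alkene.

A chemist reads the starting material like this. The six-membered carbon ring runs C6, C1, C8, the carbon bearing the thiazole ring, a methylene carbon, C3, and back to C6. C1 and C6 share the ring's double bond, and C6 bears the methyl ester. A two-atom bridge spans the ring from C8 to C3: the lactone carbonyl carbon C5 sits on C8, and O7 joins C5 to C3. Taking the bridge off means that two bonds break, C8-C5 and C3-O7. C5 and O7 leave with the carbonyl oxygen as carbon dioxide, and O7-C5 rises to a double bond. In the ring left behind, C1-C6 drops to a single bond, and C8-C1 and C6-C3 rise to double bonds. The ester stays on C6, now on a diene running C3, C6, C1, C8.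

The forecaster reasoned that carbon dioxide was a very stable small molecule to lose. It expected both bonds at the transition state to be stretched well past their normal lengths yet still present. It judged that transition state central. The forecaster thought the carbon-oxygen bond C3-O7 would be the weaker of the two and the more polarizable. Stretching it should put some positive character on C3, next to the double bond between C1 and C6. It expected the ester on C6 to dampen that effect somewhat, but the oxygen side should still lead. C8-C5 was thought to lag slightly because C5 should keep its bond until the oxygen side had relaxed. The forecaster guessed a length for each bond on this reasoning. The forecaster reasoned that the product would be a plain diene. It expected the conjugating ester on the emerging diene to lower the barrier a little, and it guessed a single figure for the climb.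

The calculation locates the transition state, a saddle point with a single imaginary frequency of 510i cm-1. The carbon-carbon bond of the bridge is the place to begin. The optimised structures give C8-C5 measuring 1.53 Å at the reactant end of the path and C8-C5 measuring 1.82 Å at the transition state. The forecast of 2.25 Å for C8-C5 was 0.43 Å too long. The carbon-oxygen bond comes next, with C3-O7 measuring 1.45 Å at the reactant end of the path and C3-O7 measuring 2.18 Å at the transition state. The forecast of 2.12 Å for C3-O7 was 0.06 Å too short, which counts as a hit.

Lengths are one measure of a bond, and bond orders are another. By bond order is meant the Wiberg bond order in the IAO basis, by charge the IAO charge. At the saddle point the two breaking bonds show a bond order of 0.56 for C8-C5 at the transition state and a bond order of 0.26 for C3-O7. The same saddle point carries a bond order of 1.30 for C8-C1, a bond order of 1.37 for C6-C3 and a bond order of 1.53 for O7-C5. Alongside these stands a bond order of 1.38 for C1-C6.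

How far have the breaking bonds come? C8-C5 has covered 40% of the way to its product bond order, and C3-O7 has covered 71% of the way to its product bond order. On average the two breaking bonds stand at 55% of their change in bond order. The blind forecast that the transition state would be central holds: the saddle point is central. Taking the two bonds one by one, C3-O7 is further along than C8-C5 at the transition state, with a synchronicity of 0.72 at the transition state. Along the path the bonds change in one stage. In the motion at the saddle point itself, C8-C5 makes up 65% of the stretching of the two breaking bonds in the imaginary mode, and C3-O7 makes up 35% of the stretching of the two breaking bonds in the imaginary mode.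

That leaves the energy. What follows is electronic energy at B3LYP-D3(BJ)/def2-SVP in the gas phase wherever nothing else is named, with each barrier counted from the reactant at its lowest located minimum. The overall step comes out with a -2.9 kcal/mol reaction energy in electronic energy between the separate, relaxed molecules of the two sides at B3LYP-D3(BJ)/def2-SVP in the gas phase.

Now the height of the climb. Three other methods have their say before the main figure. One gives a barrier in electronic energy above the reactant at its lowest located minimum at M06-2X/6-311+G(d,p)//B3LYP-D3(BJ)/def2-SVP in the gas phase that comes to 38.1 kcal/mol. A second gives a barrier in electronic energy above the reactant at its lowest located minimum at PBE0-D3(BJ)/def2-TZVP//B3LYP-D3(BJ)/def2-SVP in the gas phase that comes to 35.1 kcal/mol. A third gives a barrier in electronic energy above the reactant at its lowest located minimum at B3LYP-D3(BJ)/6-31G(d)//B3LYP-D3(BJ)/def2-SVP in the gas phase that comes to 31.1 kcal/mol. Solvent enters through continuum models. Going from the gas phase to the SMD (solvation model based on density) continuum model of acetonitrile at B3LYP-D3(BJ)/def2-SVP, in electronic energy, moves the barrier, counted from the reactant at its lowest located minimum, by 0.5 kcal/mol, which counts as about the same. Going from the gas phase to the SMD (solvation model based on density) continuum model of toluene at B3LYP-D3(BJ)/def2-SVP, in electronic energy, moves the barrier, counted from the reactant at its lowest located minimum, by 0.3 kcal/mol, which counts as about the same. Back with the main method, the calculation has a barrier in electronic energy above the reactant at its lowest located minimum at B3LYP-D3(BJ)/def2-SVP in the gas phase that comes to 31.6 kcal/mol. The blind forecast of 30.0 kcal/mol for the barrier in electronic energy above the reactant at its lowest located minimum at B3LYP-D3(BJ)/def2-SVP in the gas phase was 1.6 kcal/mol too low, which counts as a hit.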